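The isopropyl member: `CC(C)[C:1](C(C)C)=[CH:9][CH2:2][N:4]=[N+:7]=[N-:8]>>CC(C)[C:1](C(C)C)([CH:9]=[CH2:2])[N:8]=[N+:7]=[N-:4]`. The cyano member: `N#C[C:1](C#N)=[CH:9][CH2:2][N:4]=[N+:7]=[N-:8]>>N#C[C:1](C#N)([CH:9]=[CH2:2])[N:8]=[N+:7]=[N-:4]`. Read from left to right, both reactions drawn here are of one class: each is a [3,3]-sigmatropic shift of an allylic azide (Winstein rearrangement).

What stays the same in both reactions is the reacting frame, a chain of three carbons and a chain of three nitrogens. In each reactant, C2 is a methylene carbon that carries the azide through N4; N7 is the central nitrogen of the azide and N8 its terminal nitrogen. C2 is singly bonded to C9, a carbon with one hydrogen, and C9 is doubly bonded to C1. In the same step, N8-C1 forms and N4-C2 breaks, C2-C9 rises to a double bond and C9-C1 drops to a single bond. The azide therefore passes from C2 to C1 and is attached through N8, and N4 becomes its terminal nitrogen. The change from one member to the other stands on C1, directly on an atom that gains a bond: the isopropyl member has two isopropyl groups there, the cyano member two cyano groups. Each product has a quaternary carbon at C1 that bears the azide, a vinyl group made up of C9 and C2, and the pair of groups of its member.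

Every barrier below is computed at B3LYP-D3(BJ)/def2-SVP in the gas phase; the zero of both barriers is the reactant at its lowest located minimum; gaps of 1.0 kcal/mol or less are left uncalled; each structure is optimised at B3LYP-D3(BJ)/def2-SVP, and the harmonic frequencies are computed on it at the same level; the free energies are for 298.15 K, each molecule taken as an ideal gas at 1 atm. In electronic energy one finds a barrier of 23.3 kcal/mol for the isopropyl member and of 32.3 kcal/mol for the cyano member: the isopropyl member has the lower barrier, by 9.0 kcal/mol. In free energy, the isopropyl member has a barrier of 24.6 kcal/mol and the cyano member one of 32.3 kcal/mol; the isopropyl member's is the lower by 7.7 kcal/mol. With the change of the kind of energy the isopropyl member's barrier moves by +1.3 kcal/mol and the cyano member's by 0.0 kcal/mol; with its sign, as the cyano member's barrier less the isopropyl member's, the gap reads +9.0 kcal/mol and then +7.7 kcal/mol: a move of 1.3 kcal/mol. Taking the counted pairs of the class together, 107 pairs of 83 reactions, a gap moves by 0.3 kcal/mol in the median where a barrier moves by 0.1 kcal/mol (sizes alone), and by 0.6 kcal/mol or less in eight pairs of ten; among the 93 pairs with a called gap in electronic energy the order is the same in free energy for 88, the other way round for none and too close to call for 5; this pair is one of those counted. Turning to a further pair of the class, take the gap in electronic energy as the estimate of the gap in free energy, usually to within 0.6 kcal/mol; the barriers themselves move no further in this class: 0.1 kcal/mol in the median against 0.3 kcal/mol; how true the harmonic treatment is lies outside these numbers. The gap of this pair moves by 1.3 kcal/mol, which lies beyond the 0.6 kcal/mol that covers eight cases of ten; and the order stands: the lower barrier is the isopropyl member's in electronic energy and in free energy.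

How often such an estimate holds was counted on some computed cases of the class; for further cases it may hold less often.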